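How high is the barrier of this step? Here is the reaction as drawn: `O=C(c1c(oc2c(c1)cccc2)=O)NCCn1c(cc(c(OC[CH:8]=[CH2:9])[c:4]1)=O)C>>O=C(c1c(=O)oc2ccccc2c1)NCCn1c(cc(c2OC[CH:8][CH2:9][c:4]21)=O)C`.

I begin with the reactant. Its nitrogen ring has six atoms. C4 stands in that ring, between the nitrogen and the ring carbon that carries the ether oxygen. C4 bears no hydrogen. The ether oxygen holds the allyl group, and C9 is the terminal methylene of its double bond. The ring nitrogen carries the side chain with the amide. Now the product. C4 and C9 are bonded there, and C8 has one hydrogen and two carbon neighbours. I count round the new ring and get six atoms. I commit to the bond changes: C9-C4 forms. C9-C8 falls to a single bond. What happens here is a closure of a six-membered ring by an aryl radical onto an allyl group.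

I want lengths next. The reactant has C9-C8 at 1.32 Å in the path's first minimum. How far apart are C9 and C4 in the transition state, and what does C9-C8 look like in that structure? The optimised saddle point has a C9-C4 distance of 2.32 Å at the saddle and C9-C8 measuring 1.35 Å at the transition state. I set the product beside it, with C9-C4 measuring 1.51 Å at the path's end and C9-C8 measuring 1.48 Å at the product end of the path.

That settles the geometry, and I turn to the energies. Both energies and geometries were taken from OrbMol v2 (a neural network potential). In this text, barriers start from the starting minimum, in gas-phase free energy (1 atm, 298 K, low modes treated after Grimme). My opening question now has its answer: the computation gives a barrier of 7.6 kcal/mol. One number remains for the balance of the step, and I write down a -33.5 kcal/mol reaction energy, between the path's two minima. One initial conformer lies behind the barrier. The potential mimics ωB97M-V/def2-TZVPD.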